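`FC(F)(F)c1cccc([C@@H:5]2[N:3]=[C:1](C(F)(F)F)[CH2:2]2)c1`

As drawn, the reactant is a four-membered ring of C1, C2, N3 and C5. C1 carries a trifluoromethyl group and stands in a double bond to N3. C2 is a methylene group joining C1 to C5. C5 carries one hydrogen and a phenyl ring, which has a second trifluoromethyl group in the meta position, and C5 is a stereocentre. N3 carries no hydrogen and sits between the two carbons that bear the substituents.

The reaction as drawn is `FC(F)(F)c1cccc([C@@H:5]2[N:3]=[C:1](C(F)(F)F)[CH2:2]2)c1>>FC(F)(F)c1cccc(/[CH:5]=[N:3]\[C:1](C(F)(F)F)=[CH2:2])c1`. As drawn, from left to right, this step is a four-electron ring opening of a 1-azetine.

One bond breaks, C2-C5, and the drawing on the right-hand side has no four-membered ring. There the chain runs from the methylene end C2 through C1 and N3 to C5, and both trifluoromethyl groups stay on the atoms that held them. The phenyl ring is attached at C5 on both sides, and the drawing shows no change within it. Read from the drawings, C2-C1 rises to a double bond, N3-C5 rises to a double bond, and C1-N3 drops to a single bond. The drawings leave open what this reorganisation costs in energy and where along the way the transition state stands.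

In what follows, by bond order is meant the Wiberg bond order in the IAO basis. For the energies, barriers are counted from the minimum at the reactant end of the path; unless something else is named they are given in electronic energy, in the gas phase, at B3LYP-D3(BJ)/def2-SVP. Along the path the bonds change in one stage.

The bond to watch along the path is C2-C5, the one that breaks. At 3% of the stretch of the path in which the bonds change the electronic energy at B3LYP-D3(BJ)/def2-SVP in the gas phase is 12.3 kcal/mol above the minimum at the reactant end of the path, with C2-C5 at 1.74 Å (bond order 0.91).

How high is the barrier? The calculation gives a barrier of 33.9 kcal/mol in electronic energy above the minimum at the reactant end of the path at B3LYP-D3(BJ)/def2-SVP in the gas phase; beside it stands a barrier of 39.3 kcal/mol in electronic energy above the minimum at the reactant end of the path at ωB97M-V/def2-TZVP//B3LYP-D3(BJ)/def2-SVP in the gas phase.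

Where does the transition state lie? The transition state lies at 44% of the stretch of the path in which the bonds change. And how far has the bond change come at that point? Judged by how far the bond change has come at the transition state, 47% (under 40% early, over 60% late), the transition state is central; the per cent of the stretch says where it lies on the way, which is another measure. Where does C2-C5 reach the midpoint of its change? C2-C5 reaches half of its change at 46% of the stretch of the path in which the bonds change.

Look again at C2-C5. At 77% of the stretch of the path in which the bonds change the electronic energy at B3LYP-D3(BJ)/def2-SVP in the gas phase is 19.6 kcal/mol above the minimum at the reactant end of the path, with C2-C5 at 2.44 Å (bond order 0.17). The point at 77% of that stretch is not the path's end: its energy stands 28.6 kcal/mol above the minimum at the product end of the path. The step has a -9.0 kcal/mol reaction energy in electronic energy between the minima at the two ends of the path at B3LYP-D3(BJ)/def2-SVP in the gas phase.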